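The bonds to make and break come out of this drawing: `C1CC(CCN1C(=O)C)c1cc(c([c:8]c1)N(C(c1ncc(C#N)[nH]1)=O)C[CH:9]=[CH2:3])C1CCCNC=1>>C1N(C(=O)C)CCC(C1)c1c[c:8]2c(c(c1)C1=CNCCC1)N(C[C@H:9]2[CH2:3])C(=O)c1ncc([nH]1)C#N`. C9-C8 forms. C3-C9 becomes a single bond, and nothing breaks outright. The drawing shows an attack of an aryl radical on an allyl group that makes a five-membered ring.

Now the neighbours. C8 is the radical carbon on the benzene ring, and one of the two ring carbons beside it bears a nitrogen. That nitrogen carries the allyl group through its methylene, plus a carbonyl attached to an imidazole ring with a cyano group. C9 is the inner alkene carbon of the allyl group, and C3 is its terminal methylene. The benzene ring also bears a tetrahydropyridine ring and an acetylated piperidine ring. In the product a new five-membered ring holds that nitrogen. C3 stays outside this ring as a methylene carrying the unpaired electron.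

Open questions: how long is the forming bond at the saddle point, and how much has the alkene bond stretched there? How large is the barrier, and where does the step finish?

The alkene of the reactant has a C3-C9 distance of 1.32 Å at the path's reactant end. The geometry of the attack has C9-C8 of length 2.28 Å at the saddle point and C3-C9 measuring 1.35 Å at the saddle. The closed ring has C9-C8 measuring 1.52 Å at the product end and C3-C9 measuring 1.48 Å at the product end of the path.

On to the energies: barriers count from the minimum on the reactant side, in gas-phase free energy (low modes treated after Grimme, 298 K, 1 atm). Both energies and geometries are those of OrbMol v2, which is a neural network potential. The climb comes out as a barrier of 4.7 kcal/mol. The balance of the whole step is a reaction energy of -30.8 kcal/mol from start to end of the path. A single initial conformer lies behind the barrier. The potential stands in for ωB97M-V in def2-TZVPD.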